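What did the forecaster have to go on, and what was missing? It had the two drawn molecules, the product, the list of bonds that change, and the name of the method. It had no energy, no length and no bond order. The naming comes first: partner A is `Cl[c:9]1[cH:5][cH:1][cH:6]o1`, which bears C1, C5, C6 and C9, and partner B is `O=C1[CH:8]=[CH:3]C(=O)C(F)=C1`, which bears C3 and C8. As drawn, partner A is a five-membered ring with one oxygen atom and a chlorine atom on C9, while C6 carries a hydrogen atom. Partner B is a six-membered ring with two carbonyl groups and a fluorine atom on the double bond that does not react. C9-C3 forms and C6-C8 forms, and the oxygen atom ends up as a bridge in the product. The whole change reads `Cl[c:9]1o[cH:6][cH:1][cH:5]1.O=C1C=C(F)C(=O)[CH:3]=[CH:8]1>>O=C1C=C(F)C(=O)[C@H:3]2[C@@:9]3(Cl)O[C@H:6]([CH:1]=[CH:5]3)[C@@H:8]12`.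

From that much, the forecaster reasoned that the two carbonyl groups beside the reacting double bond should make partner B a strong acceptor of electrons. It thought that the fluorine atom would add to this pull. The forecaster judged partner A to be a moderately nucleophilic ring that would give up some stabilisation on reacting. A low barrier for this type of ring closure was therefore expected. The forecaster argued that the chlorine atom should make C9 the more substituted end. It expected the bond at the unsubstituted end to be the tighter of the two at the saddle point, and it expected the bond at the chlorine-bearing end to be considerably more stretched. The forecaster concluded that the saddle point should come early, with both new bonds still long.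

What has to be known to test any of this? The geometry of the saddle point is the place to begin. It is exo, and the reacting atoms form a ring of six. In the optimised structure one finds a C9-C3 distance of 2.30 Å at the transition state. On that distance, the forecast of 2.45 Å for C9-C3 was 0.15 Å too long, which counts as a hit. What about the other contact? The same structure has a C6-C8 distance of 1.95 Å. The forecast of 2.15 Å for C6-C8 was 0.20 Å too long. For scale, the path ends with a C9-C3 distance of 1.60 Å at the product end of the path and a C6-C8 distance of 1.58 Å.

A length alone does not say how far a bond has come, and a second yardstick is needed. To define it: bond orders are Wiberg bond orders in the IAO basis and charges are IAO charges, at B3LYP-D3(BJ)/def2-SVP. By that yardstick C9-C3 stands at 36% of its change in bond order at the transition state, and C6-C8 stands at 57% of its change in bond order. What is the mean of these? In the calculation on average the two forming bonds stand at 46% of their change in bond order. As to where the saddle point lies on the path, the blind forecast that the transition state would be early does not hold: the transition state is central.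

Has charge moved between the two molecules? At this point partner A has given up 0.22 e of charge at the transition state. Which pair of orbitals lies closer? Here the gap from the HOMO of partner A to the LUMO of partner B at B3LYP-D3(BJ)/def2-SVP, 2.5 eV, is smaller than the gap from the HOMO of partner B to the LUMO of partner A at B3LYP-D3(BJ)/def2-SVP, 7.7 eV.

How high is the saddle point? Before any energy the convention must be fixed: what follows is electronic energy at ωB97X-D/def2-SVP on geometries from B3LYP-D3(BJ)/def2-SVP in the gas phase wherever nothing else is named, with each barrier counted from the separated molecules. What does bending the two molecules cost, and what do they get back? The decomposition says that the 23.1 kcal/mol of electronic energy to distort partner A, the 14.0 kcal/mol of electronic energy to distort partner B and the electronic interaction energy of -25.5 kcal/mol between them add up to the barrier of 11.6 kcal/mol in electronic energy above the separated molecules at B3LYP-D3(BJ)/def2-SVP in the gas phase. Does a continuum of acetonitrile change that figure? According to one model, going from the gas phase to a conductor-like polarizable continuum model of acetonitrile at B3LYP-D3(BJ)/def2-SVP, in electronic energy, lowers the barrier, counted from the separated molecules, by 1.3 kcal/mol. What lies on the far side? The product side comes with a reaction energy of -14.0 kcal/mol in electronic energy between the separate, relaxed molecules of the two sides at ωB97X-D/def2-SVP//B3LYP-D3(BJ)/def2-SVP in the gas phase. One number is still open. The computed climb is a barrier of 14.2 kcal/mol in electronic energy above the separated molecules at ωB97X-D/def2-SVP//B3LYP-D3(BJ)/def2-SVP in the gas phase. Against this value, the blind forecast of 14.0 kcal/mol for the barrier in electronic energy above the separated molecules at ωB97X-D/def2-SVP//B3LYP-D3(BJ)/def2-SVP in the gas phase was 0.2 kcal/mol too low, which counts as a hit.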